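Begin with what the forecaster could see: the structures, the bonds that change, the level, the medium and the question, and no number from the calculation at all. Here is what it had in front of it, and now you have it too: `Cl[C:6]([CH:7]=[CH2:4])=[CH2:5].Fc1cccc(C[CH:1]=[O:8])c1>>Fc1cccc(C[C@@H:1]2[CH2:5][C:6](Cl)=[CH:7][CH2:4][O:8]2)c1`. The step drawn here, read from left to right, is a hetero-Diels-Alder reaction of a diene with a heterodienophile. Partner A is `[CH2:4]=[CH:7][C:6](=[CH2:5])Cl`, which bears C4, C5, C6 and C7, and partner B is `[O:8]=[CH:1]Cc1cccc(F)c1`, which bears C1 and O8.

Read the labels before anything else. Chlorine stands on C6, and C4 and C5 are the two methylene ends of partner A. In partner B, C1 and O8 are the carbon and oxygen of the aldehyde group, and C1 carries a methylene arm to a fluorinated benzene ring. Two bonds form, C5-C1 and C4-O8, so a ring of six atoms closes with O8 in it. In that ring C6-C7 rises to a double bond, while C5-C6, C7-C4 and C1-O8 each drop to a single bond.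

What would you forecast from that alone? The forecaster thought of an aldehyde as a reluctant partner for a plain diene. It reasoned that the chlorine on C6 would keep the diene from being strongly nucleophilic. It judged the aldehyde to lack any activating acceptor. The forecaster concluded that these points should push the barrier up.

Which ends would pair up, and how tightly? The forecaster pictured C1 as the electrophilic end of the carbonyl group and C5 as the more nucleophilic end of the diene. It expected C5-C1 to form ahead of C4-O8, and it expected the C4-O8 distance to stay the longer of the two at the transition state.

And where on the path would the transition state stand? The forecaster judged barrier and reaction energy side by side, and it concluded that the position should be central.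

Now open the calculation. Unless something else is named, an energy here is an enthalpy at ωB97M-V/def2-TZVP on geometries from B3LYP-D3(BJ)/def2-SVP in the gas phase and a barrier is counted from the separated molecules. What about the frontier orbitals of the two partners? The gap from the HOMO of partner A to the LUMO of partner B at B3LYP-D3(BJ)/def2-SVP, 5.6 eV, and the gap from the HOMO of partner B to the LUMO of partner A at B3LYP-D3(BJ)/def2-SVP, 5.7 eV, are about the same.

What does it cost to bring the two molecules into their transition-state shapes? The electronic distortion energy of partner B at B3LYP-D3(BJ)/def2-SVP in the gas phase, 14.2 kcal/mol, is smaller than that of partner A, 26.0 kcal/mol. Once that price is paid, the partners meet with an electronic interaction energy of -23.5 kcal/mol between the two distorted partners at the transition state at B3LYP-D3(BJ)/def2-SVP in the gas phase. The 26.0 kcal/mol of electronic energy to distort partner A, the 14.2 kcal/mol of electronic energy to distort partner B and the electronic interaction energy of -23.5 kcal/mol between them add up to the barrier of 16.7 kcal/mol in electronic energy above the separated molecules at B3LYP-D3(BJ)/def2-SVP in the gas phase.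

Now for the quantity you came for. The calculation arrives at a barrier that comes to 24.3 kcal/mol above the separated molecules, in enthalpy at ωB97M-V/def2-TZVP//B3LYP-D3(BJ)/def2-SVP in the gas phase. The blind forecast of 26.0 kcal/mol for the barrier in enthalpy above the separated molecules at ωB97M-V/def2-TZVP//B3LYP-D3(BJ)/def2-SVP in the gas phase turned out 1.7 kcal/mol too high, which counts as a hit.

And the whole step, from one side to the other? It closes with a reaction energy of -25.8 kcal/mol between the separate, relaxed molecules of the two sides, in enthalpy at ωB97M-V/def2-TZVP//B3LYP-D3(BJ)/def2-SVP in the gas phase. The path has a single stage.

Let us look at the geometry, one new bond at a time. The finished carbon-carbon bond has a C5-C1 distance of 1.54 Å at the product end of the path. The optimised saddle point has a C5-C1 distance of 2.07 Å at the transition state. The forecast of 2.02 Å for C5-C1 turned out 0.05 Å too short, which counts as a hit.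

Then take the oxygen side of the ring. The finished bond there has a C4-O8 distance of 1.41 Å at the product end of the path. The optimised saddle point has a C4-O8 distance of 2.01 Å at the transition state. On this second distance, the forecast of 2.50 Å for C4-O8 turned out 0.49 Å too long.

Distances alone leave you with one question: how far has the electronic rearrangement come? You need a definition first: by bond order is meant the Wiberg bond order in the IAO basis, by charge the IAO charge, at B3LYP-D3(BJ)/def2-SVP. At the transition state the two new bonds stand as C5-C1 with a bond order of 0.45 at the transition state and C4-O8 with a bond order of 0.36. Around the diene frame you read C6-C7 with a bond order of 1.38, C5-C6 with a bond order of 1.40 and C7-C4 with a bond order of 1.48. At the carbonyl group you have C1-O8 with a bond order of 1.45.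

What do those orders mean as progress along the path? C5-C1 has made 46% of its change in bond order, and C4-O8 has made 36% of its change in bond order. On average the two forming bonds stand at 41% of their change in bond order. The blind forecast that the transition state would be central holds: the saddle point is central.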